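In this case the forecaster could see the structures and the bonds that change, along with the level and the medium of the calculation; the energies, the distances and the bond orders stayed out of its sight. The step is drawn as `C[S@:8](=[O:9])[S:3][CH:7](c1ccoc1)c1ccoc1>>C[S:8][OH:9].c1cc([C:7](c2ccoc2)=[S:3])co1`. The step drawn here, read from left to right, is a syn elimination of a thiosulfinate over five centres, giving a thiocarbonyl compound and a sulfenic acid.

Reading the drawing from the left, S8 carries a methyl group, the oxygen O9 and the sulfur S3. S3 is joined to C7, and C7 bears H7 and two furan rings. On the way to the products H7-O9 forms, while H7-C7 breaks and S3-S8 breaks. C7-S3 rises to a double bond and S8-O9 drops to a single bond. H7, C7, S3, S8 and O9 are the reacting atoms, and at the transition state they form a ring of five atoms.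

The forecaster reasoned that the sulfinyl oxygen O9 would act as an internal base toward H7. The forecaster thought that the carbon-sulfur double bond developing at C7 would be conjugated with both furan rings, and that this conjugation should lower the energy of a transition state already resembling the thiocarbonyl product. The forecaster argued that a weak sulfur-sulfur bond should stretch at lower cost than the carbon-sulfur bond broken in an ordinary sulfoxide elimination. It also expected the ring to reach its bond angles easily around two large sulfur atoms. Two costs were expected on the other side: the hydrogen would have to move from carbon to a weakly basic oxygen, and the ring would force an acute arrangement at the sulfur centres. The forecaster concluded that these opposing effects would settle on one figure for the barrier. At the transition state H7 should stand between C7 and O9, and the forecaster guessed a figure for H7-O9 on that footing. The S3-S8 bond should be stretched beyond its resting length, and it guessed a figure for that too. The forecaster reasoned that both motions would be comparably advanced, which should make the transition state central.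

In the calculation the saddle point has a single imaginary frequency of 1099i cm-1, and the path runs in one stage. For the energies, unless the sentence names something else, read every energy as electronic energy at ωB97M-V/def2-TZVP on geometries from B3LYP-D3(BJ)/def2-SVP in the gas phase and every barrier as measured from the reactant at its lowest located minimum. The balance of the step is a reaction energy that comes to 13.2 kcal/mol in electronic energy between the separate, relaxed molecules of the two sides at ωB97M-V/def2-TZVP//B3LYP-D3(BJ)/def2-SVP in the gas phase. The climb comes out as a barrier that comes to 25.1 kcal/mol in electronic energy above the reactant at its lowest located minimum at ωB97M-V/def2-TZVP//B3LYP-D3(BJ)/def2-SVP in the gas phase. The blind forecast of 25.0 kcal/mol for the barrier in electronic energy above the reactant at its lowest located minimum at ωB97M-V/def2-TZVP//B3LYP-D3(BJ)/def2-SVP in the gas phase came out 0.1 kcal/mol too low, which counts as a hit.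

The geometry of the ring comes next. On the carbon side the optimised structures give H7-C7 measuring 1.11 Å at the reactant end of the path and H7-C7 measuring 1.33 Å at the transition state. On the oxygen side they give H7-O9 measuring 1.27 Å, and the forecast of 1.35 Å for H7-O9 came out 0.08 Å too long, which counts as a hit. The sulfur-sulfur stretch spans S3-S8 measuring 2.22 Å at the reactant end of the path and S3-S8 measuring 2.54 Å at the transition state. The forecast of 2.60 Å for S3-S8 came out 0.06 Å too long, which counts as a hit. Around the ring the optimised geometry has an angle H7-C7-S3-S8 of 3° at the transition state.

Which motions carry the imaginary mode? Of the stretching of the three forming and breaking bonds in the imaginary mode, H7-O9 makes up 50%. Of the stretching of the three forming and breaking bonds in the imaginary mode, H7-C7 makes up 50%, and of the stretching of the three forming and breaking bonds in the imaginary mode, S3-S8 makes up 0%.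

For the electron distribution, by bond order is meant the Wiberg bond order in the IAO basis, by charge the IAO charge, at B3LYP-D3(BJ)/def2-SVP. The calculation sets S8 with a charge of 0.96 e at the reactant end of the path beside S8 with a charge of 0.73 e at the transition state. For the oxygen, the comparison sets O9 with a charge of -0.80 e at the reactant end of the path beside O9 with a charge of -0.65 e at the transition state. The transferring hydrogen appears as H7 with a charge of 0.17 e at the reactant end of the path and H7 with a charge of 0.24 e at the transition state.

How far have the bonds come? The new bond to oxygen shows a bond order of 0.41 for H7-O9. The bond order of H7-C7 at the transition state, 0.46, and that of S3-S8, 0.45, are about the same. The remaining two ring bonds show a bond order of 1.24 for C7-S3 at the transition state and a bond order of 1.12 for S8-O9. H7-C7 stands at 47% of its change in bond order, and H7-O9 stands at 46% of its change in bond order. At the transition state, H7-C7 and H7-O9 are about equally far along, and along the path H7-C7 and H7-O9 change together. For the sulfur-sulfur bond, S3-S8 stands at 40% of its change in bond order at the transition state. On average the three forming and breaking bonds stand at 44% of their change in bond order, with a synchronicity of 0.95 at the transition state. The blind forecast that the transition state would be central holds: the saddle point is central.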